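`C[CH:7](C)[S:8][S@:6](c1cccc(C(F)(F)F)c1)=[O:2]`

H7-O2, H7-C7 and S8-S6 are the bonds at issue in `C[CH:7](C)[S:8][S@:6](c1cccc(C(F)(F)F)c1)=[O:2]>>C[C:7](C)=[S:8].FC(F)(F)c1cccc([S:6][OH:2])c1`.

As drawn, from left to right, this step is a syn elimination of a thiosulfinate over five centres, giving a thiocarbonyl compound and a sulfenic acid.

What does the left side hold? It holds one molecule, the thiosulfinate `C[CH:7](C)[S:8][S@@:6](=[O:2])c1cccc(C(F)(F)F)c1`. Its heavy atoms run in a chain from C7 through S8 and S6 to O2. S8 has two partners, C7 and S6.

What stands on the right? There are two separate molecules. One is the thiocarbonyl compound `C[C:7](C)=[S:8]`, in which S8 is the terminal atom on C7. The other is the sulfenic acid `[OH:2][S:6]c1cccc(C(F)(F)F)c1`, in which S6 links the benzene ring to O2, and O2 ends in H7.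

Which bonds are new, and which are gone? H7-O2 is the new bond, and it gives the acid its hydroxyl group. H7-C7 breaks, as H7 passes from C7 to O2. S8-S6 breaks, and this bond is the one link between the two product molecules. C7-S8 rises to a double bond. The sulfur-oxygen bond, drawn double in the thiosulfinate, is drawn single in the acid.

What sits at the reacting atoms? C7 carries two methyl groups, and H7 is its one hydrogen. S6 carries the benzene ring, and the trifluoromethyl group stands meta to S6 on that ring. S6 is also drawn as a stereocentre in the thiosulfinate, with the ring, O2 and S8 as its three partners.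

Each reaction energy is taken between the separate, relaxed molecules of the two sides; the geometries come from B3LYP-D3(BJ)/def2-SVP and stay the same at both levels; electronic energies in the gas phase are used throughout. The reaction energy of this step is 10.8 kcal/mol at B3LYP-D3(BJ)/def2-SVP, 16.1 kcal/mol at ωB97M-V/def2-TZVP; the shift is +5.3 kcal/mol. Within the class, over 96 counted steps, the shift has its median at +4.5 kcal/mol; +2.8 kcal/mol to +6.2 kcal/mol holds eight of ten; this step is not among those counted; it lies inside that span. For a further step in this class, the estimate of the reaction energy at ωB97M-V/def2-TZVP is the value at B3LYP-D3(BJ)/def2-SVP plus 4.5 kcal/mol, allowing 1.7 kcal/mol, as far as that span reaches from the median; that margin is on the change of level alone. This step by the rule: 10.8 kcal/mol plus 4.5 kcal/mol comes to 15.3 kcal/mol, against 16.1 kcal/mol at ωB97M-V/def2-TZVP; the difference, 0.8 kcal/mol, is inside the margin; if the 4.5 kcal/mol is left out, the gap comes to 5.3 kcal/mol.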